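How high is the barrier when the ring of this sulfonamide leaves its chair? The drawing comes first: `c1cc(OC)ccc1S(=O)(=O)[NH:3][C@@H:8]1[C@@H:2]([O:6]Cc2ccccc2)[CH2:7][CH2:1][CH2:4][CH2:5]1`. The atoms C8-C5-C4-C1-C7-C2 form the carbocycle that moves, and its neighbouring carbons C8 and C2 carry the substituents: N3 of the sulfonamide, with its methoxyphenyl group on sulfur, sits on C8, and O6 of the benzyl ether sits on C2. No bond forms or breaks: this is a cyclohexane ring passing out of its chair. The chair is the one in which N3 on C8 is equatorial and O6 on C2 is equatorial. The ring begins as a chair and ends as a twist-boat. The source of energies and coordinates is OrbMol v2 (a neural network potential).

The forecaster began with the bare ring, where leaving a chair forces several ring bonds through near-eclipsed, half-chair geometries, and where the twist-boat keeps some torsional strain and mild flagpole-type crowding. Both substituents started equatorial, so the forecaster saw no axial penalty in the chair and no strain for either group to shed on leaving it. The gauche arrangement of N3 and O6 looked like a further support for the chair, allowing a weak hydrogen bond from the sulfonamide hydrogen to O6 and dispersion contact between the aromatic rings. A wider N3-C8-C2-O6 torsion in the twist-boat would weaken that contact, but the forecaster reasoned that the twist-boat could hold both groups pseudo-equatorial at a comparable gauche torsion, preserving most of it. The end state was therefore judged to lie only a little above that of the parent ring. For the barrier, the forecaster placed the flattened part of the half-chair on the unsubstituted side, around C4, C1 and C7, which avoided eclipsing the substituents across C8-C2 and added only a little to the parent value.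

Values are gas-phase electronic energy, counted from the starting minimum. The calculation gave a barrier of 11.5 kcal/mol. The path was followed from one initial conformer. The forecast of 11.5 kcal/mol for the barrier met the computed value. The potential was trained to match ωB97M-V in def2-TZVPD. The end lies 6.2 kcal/mol above the start. The guess for the end minus the start, 6.5 kcal/mol, ended up 0.3 kcal/mol too high. The profile also holds 5.3 kcal/mol for the reverse step. In the chair the ring's puckering amplitude is 0.57 Å, at the top of the barrier 0.58 Å, in the twist-boat 0.79 Å. The inverted chair lies beyond this step and was not computed.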